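In `C[N+:6](=[CH2:9])[N-:8]C(=O)C(F)(F)F`, N6 carries a methyl group and a double bond to the methylene carbon C9. Its neighbour N8 holds the formal negative charge and bears the trifluoroacetyl group. In `COB(OC)[C:5]#[CH:3]`, C5 of the triple bond carries the dimethoxyboryl group, and C3 at the other end carries a hydrogen.

The step as drawn is `C[N+:6](=[CH2:9])[N-:8]C(=O)C(F)(F)F.COB(OC)[C:5]#[CH:3]>>COB(OC)[C:5]1=[CH:3][N:8](C(=O)C(F)(F)F)[N:6](C)[CH2:9]1`. C9-C5 forms and N8-C3 forms. C9-N6 drops to a single bond, and C5-C3 stands as a double bond in the product. The product holds a five-membered ring.

The step drawn here, read from left to right, is a 1,3-dipolar cycloaddition of an azomethine imine to an alkyne.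

How high is the barrier of this step, and how far does the answer depend on the kind of energy and on the level of theory? Energies are given in electronic energy at ωB97M-V/def2-TZVP//B3LYP-D3(BJ)/def2-SVP in the gas phase and a barrier is counted from the separated molecules, unless something else is named. On that footing, the step has a barrier that comes to 8.7 kcal/mol above the separated molecules, in electronic energy at ωB97M-V/def2-TZVP//B3LYP-D3(BJ)/def2-SVP in the gas phase.

What happens when the zero-point energy enters? The step then has a barrier that comes to 9.7 kcal/mol above the separated molecules, in electronic energy with zero-point energy at ωB97M-V/def2-TZVP//B3LYP-D3(BJ)/def2-SVP in the gas phase. On the geometry's own level, the comparison runs like this: at B3LYP-D3(BJ)/def2-SVP in the gas phase, electronic energy with zero-point energy in place of electronic energy moves the barrier, counted from the separated molecules, by 1.0 kcal/mol: the two values count as about the same.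

And the enthalpy? The enthalpy of activation is the enthalpy of the saddle point minus that of the separated molecules, with the zero-point energy, the thermal energy and the pressure-volume term all included. For this step the calculation has a barrier that comes to 9.4 kcal/mol above the separated molecules, in enthalpy at ωB97M-V/def2-TZVP//B3LYP-D3(BJ)/def2-SVP in the gas phase. At B3LYP-D3(BJ)/def2-SVP in the gas phase, enthalpy in place of electronic energy moves the barrier, counted from the separated molecules, by 0.7 kcal/mol: the two values count as about the same.

Where does the free energy place the same saddle point? The step has a barrier that comes to 22.0 kcal/mol above the separated molecules, in free energy (harmonic, 1 atm) at ωB97M-V/def2-TZVP//B3LYP-D3(BJ)/def2-SVP in the gas phase. At B3LYP-D3(BJ)/def2-SVP in the gas phase, free energy (harmonic, 1 atm) in place of electronic energy raises the barrier, counted from the separated molecules, by 13.3 kcal/mol.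

What does the treatment of the low modes do? With it, the step has a barrier that comes to 23.6 kcal/mol above the separated molecules, in free energy (low modes after Grimme, 1 atm) at ωB97M-V/def2-TZVP//B3LYP-D3(BJ)/def2-SVP in the gas phase. At B3LYP-D3(BJ)/def2-SVP in the gas phase, free energy (low modes after Grimme, 1 atm) in place of electronic energy raises the barrier, counted from the separated molecules, by 14.9 kcal/mol.

The standard state is the remaining choice of this kind. The harmonic treatment then has a barrier that comes to 20.1 kcal/mol above the separated molecules, in free energy (harmonic, 1 M) at ωB97M-V/def2-TZVP//B3LYP-D3(BJ)/def2-SVP in the gas phase. At B3LYP-D3(BJ)/def2-SVP in the gas phase, free energy (harmonic, 1 M) in place of electronic energy raises the barrier, counted from the separated molecules, by 11.4 kcal/mol. With the low modes after Grimme, the step has a barrier that comes to 21.7 kcal/mol above the separated molecules, in free energy (low modes after Grimme, 1 M) at ωB97M-V/def2-TZVP//B3LYP-D3(BJ)/def2-SVP in the gas phase. At B3LYP-D3(BJ)/def2-SVP in the gas phase, free energy (low modes after Grimme, 1 M) in place of electronic energy raises the barrier, counted from the separated molecules, by 13.0 kcal/mol.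

What does the level of theory contribute on unchanged geometries? Level after level on the same structures (the saddle point and the minima on both sides, from B3LYP-D3(BJ)/def2-SVP), the barrier in electronic energy above the separated molecules in the gas phase reads 3.3 kcal/mol at B3LYP-D3(BJ)/def2-SVP, 7.6 kcal/mol at B3LYP-D3(BJ)/def2-TZVP, 7.6 kcal/mol at M06-2X/6-311+G(d,p), 9.6 kcal/mol at M06-2X/def2-TZVP and 8.7 kcal/mol at ωB97M-V/def2-TZVP. Against the level of the geometry itself, from B3LYP-D3(BJ)/def2-SVP to B3LYP-D3(BJ)/def2-TZVP//B3LYP-D3(BJ)/def2-SVP the barrier, counted from the separated molecules, rises by 4.3 kcal/mol; both barriers are in electronic energy in the gas phase. Likewise, from B3LYP-D3(BJ)/def2-SVP to M06-2X/6-311+G(d,p)//B3LYP-D3(BJ)/def2-SVP the barrier, counted from the separated molecules, rises by 4.3 kcal/mol; both barriers are in electronic energy in the gas phase. For the remaining comparison, from B3LYP-D3(BJ)/def2-SVP to M06-2X/def2-TZVP//B3LYP-D3(BJ)/def2-SVP the barrier, counted from the separated molecules, rises by 6.3 kcal/mol; both barriers are in electronic energy in the gas phase.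

Where does the step lead?

The path has a reaction energy that comes to -51.2 kcal/mol between the minima at the two ends of the path, in electronic energy at B3LYP-D3(BJ)/def2-SVP in the gas phase.

The path also has a reaction energy that comes to -50.5 kcal/mol between the minima at the two ends of the path, in electronic energy at ωB97M-V/def2-TZVP//B3LYP-D3(BJ)/def2-SVP in the gas phase.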